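As drawn, the substituents at the reacting atoms all sit on one carbon. In `[CH2:7]=[C:4](C)NC(C)=O`, C4 carries a methyl group and the nitrogen of an acetamide group, and a double bond joins it to C7, a terminal methylene carbon with two hydrogens. The amide nitrogen stands directly on C4; it bears one hydrogen and an acetyl group, whose carbonyl carbon lies one atom away from C4. The partner, `[CH2:9]=[N+:6]=[N-:5]`, is diazomethane, a three-atom chain. C9, a methylene carbon with two hydrogens and no other substituent, is double-bonded to the central N6, which carries a formal positive charge. N6 is in turn double-bonded to the terminal N5, which carries a formal negative charge.

The reaction joins the two molecules at both ends of that chain. C9-C4 forms, linking the carbon end of the chain to the substituted carbon, and N5-C7 forms, linking the nitrogen end to the terminal methylene carbon. In the same step, C9-N6 drops to a single bond and C4-C7 drops to a single bond.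

The product, `CC(=O)N[C:4]1(C)[CH2:9][N:6]=[N:5][CH2:7]1`, has no formal charges and contains a five-membered ring, which runs through C4, C9, N6, N5 and C7 and back to C4. The two ring nitrogens are drawn with a double bond between them and bear no substituent. C4 is now a ring carbon with four single bonds: to C9, to C7, to the methyl group and to the amide nitrogen. Both of the original groups therefore stay on this one ring position. The acetamide group is unchanged as drawn, with its hydrogen on nitrogen and its carbonyl group in place. C9 and C7 are ring methylene groups on either side of C4, and each is bonded to one ring nitrogen: C9 to N6 and C7 to N5.

For this reaction's class there is a card, counted over 55 reactions that we computed ourselves; as drawn, each is a 1,3-dipolar cycloaddition of a diazo compound to an alkene, and each has a path that joins its two ends; all of them are computed here along the path that bonds the substituted carbon of the alkene to the carbon end of the dipole, pair a diazo compound with a 1,1-disubstituted alkene, and vary in the group on the diazo carbon and in the second group on the carbon that bears a methyl group. The level is ωB97M-V/def2-TZVP//B3LYP-D3(BJ)/def2-SVP in the gas phase, the energies are electronic, and a barrier counts from the separated molecules. From 13.5 kcal/mol to 24.3 kcal/mol run the middle eight tenths of the card's barriers; the median of all is 18.8 kcal/mol. Tried on its own members, each left out in turn, the median of the others misses the calculated barrier by 3.3 kcal/mol on the mean; 47% of these estimates lie within two kcal/mol. Left out in its turn, this reaction is given 19.0 kcal/mol. The barrier from the calculation itself is 17.9 kcal/mol. That lies inside the span of the card's middle eight tenths. The estimate is 1.1 kcal/mol too high; this miss is smaller than the card's mean error, 3.3 kcal/mol. At the saddle point, C9-C4 measures 2.23 Å to 2.31 Å in eight of ten of the card's reactions, 2.27 Å by the card's estimate and 2.22 Å in the calculation; N5-C7 measures 2.04 Å to 2.27 Å in eight of ten of the card's reactions, 2.12 Å by the card's estimate and 2.27 Å in the calculation. By how far its bonds have changed, this is an early transition state.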